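`C[C@H:2]1[CH:3]=[C:8](C(F)F)[CH2:4][S:1]1(=O)=O`

Straight off the drawing: a methyl group sits on C2, directly bonded to the sulfur S1, and a difluoromethyl group sits on C8, next door to C4, the ring's methylene carbon on the other side of S1. The step as drawn: `C[C@H:2]1[CH:3]=[C:8](C(F)F)[CH2:4][S:1]1(=O)=O>>C/[CH:2]=[CH:3]/[C:8](C(F)F)=[CH2:4].O=[S:1]=O`. The step drawn here, read from left to right, is a cheletropic loss of sulfur dioxide from a 3-sulfolene to a diene.

Left side, one molecule: `C[C@H:2]1[CH:3]=[C:8](C(F)F)[CH2:4][S:1]1(=O)=O`, a five-membered ring with one carbon-carbon double bond and a sulfur carrying two oxygens. Right side, two molecules: the open-chain diene `[CH2:4]=[C:8](/[CH:3]=[CH:2]/C)C(F)F` and sulfur dioxide `O=[S:1]=O`. Two bonds break, C2-S1 and C4-S1, and S1 ends up in the small molecule with both its oxygens. No new pair of atoms gets joined on the product side; the changes among the carbons are all between atoms that are already neighbours. C2-C3 rises to a double bond. C8-C4 rises to a double bond. C3-C8 drops to a single bond. The diene chain runs C2, C3, C8, C4, which puts the methyl group on one terminal carbon, leaves C4 as a bare methylene end and keeps the difluoromethyl group on an inner carbon. C2 is a stereocentre on the left; on the right that stereocentre is gone, and the C2-C3 double bond is drawn trans.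

A reaction energy here is the product side's energy less the reactant side's, taken between the separate, relaxed molecules of the two sides; the class is one in which one molecule becomes two; a single level serves throughout, B3LYP-D3(BJ)/def2-SVP in the gas phase, for geometries and harmonic frequencies too. This step has an electronic reaction energy of 7.9 kcal/mol; with zero-point energy it stands at 4.2 kcal/mol: a correction of -3.7 kcal/mol. The correction is a change in zero-point energy, the energy that every vibration keeps even at absolute zero: where one molecule splits, some of its vibrations turn into translation and rotation of the two parts, which takes from the product side's zero-point energy. Over all 8,144 computed steps in which one molecule becomes two, whatever their class, none larger than 24 non-hydrogen atoms, around a median of -3.8 kcal/mol, four in five of the corrections lie from -5.0 kcal/mol to -2.4 kcal/mol; without a class to go by, the estimate is the electronic reaction energy less 3.8 kcal/mol, give or take 1.4 kcal/mol. -3.5 kcal/mol is the median correction of 493 counted steps of this one class; four in five of them lie from -3.8 kcal/mol to -3.2 kcal/mol; the step told here stands inside that range. The class's rule gives a further step's reaction energy with zero-point energy as its electronic reaction energy less 3.5 kcal/mol, give or take 0.3 kcal/mol, as far as that range reaches from the median; a margin here is on the correction alone, not on the reaction energy's own accuracy. Here the rule by the count of molecules yields 4.1 kcal/mol and the calculation 4.2 kcal/mol: a gap of 0.1 kcal/mol, inside that rule's margin of 1.4 kcal/mol. The class's rule on this step: 7.9 kcal/mol less 3.5 kcal/mol gives 4.4 kcal/mol, 0.2 kcal/mol from the computed 4.2 kcal/mol, inside the class's margin of 0.3 kcal/mol; the nearer estimate is the coarser one. B3LYP-D3(BJ)/def2-SVP puts this step's electronic reaction energy too low: on the same geometries ωB97M-V/def2-TZVP gives +16.7 kcal/mol.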